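`COC(=O)[N-:7][N+:2](C)=[CH2:3].C/[CH:4]=[CH:8]/C>>COC(=O)[N:7]1[N:2](C)[CH2:3][C@@H:4](C)[C@@H:8]1C`

`COC(=O)[N-:7][N+:2](C)=[CH2:3].CO/[CH:8]=[CH:4]/C>>COC(=O)[N:7]1[N:2](C)[CH2:3][C@@H:4](C)[C@@H:8]1OC`

The two reactions drawn here belong to one class: read from left to right, each is a 1,3-dipolar cycloaddition of an azomethine imine to an alkene.

In both reactions the dipole is the same molecule: N2 carries a methyl group and a formal positive charge and is double-bonded to the methylene carbon C3. N2 is also single-bonded to N7, which carries a formal negative charge and the methyl ester group, attached through its carbonyl carbon. The partner in each case is an open-chain alkene with the double bond C4-C8, drawn trans, and C4 bears a methyl group in both members. The bond changes are the same in the two reactions. C3-C4 forms, joining the methylene end of the dipole to one alkene carbon. N7-C8 forms, joining the negatively charged nitrogen to the other alkene carbon. C3-N2 drops to a single bond, and C4-C8 drops to a single bond. Each product is a neutral, saturated five-membered ring with two adjacent nitrogen atoms. The ring runs N7, N2, C3, C4, C8 and back to N7, with the ester group on N7 and a methyl group on each of N2 and C4. One group differs between the members, and it stands on C8. The methyl member has a methyl group there, the methoxy member a methoxy group, bonded through its oxygen. C8 is itself a reacting atom: it gains the new bond to N7, and the group stays on it in the product.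

Both members' barriers are counted from the separated molecules; the barriers are given in electronic energy, in the gas phase; both levels use one set of geometries, optimised at B3LYP-D3(BJ)/def2-SVP; no lower barrier is named where the two lie within 1.0 kcal/mol. For the methyl member the barrier at M06-2X/def2-TZVP is 8.1 kcal/mol, for the methoxy member it is 7.3 kcal/mol: 0.8 kcal/mol apart, and so too close to call. At ωB97M-V/def2-TZVP one finds a barrier of 7.1 kcal/mol for the methyl member and of 5.9 kcal/mol for the methoxy member; between the two lies a gap of 1.2 kcal/mol, the methoxy member being the lower. Going from M06-2X/def2-TZVP to ωB97M-V/def2-TZVP, the barrier of the methyl member moves by -1.0 kcal/mol, that of the methoxy member by -1.4 kcal/mol; with its sign, as the methoxy member's barrier less the methyl member's, the gap reads -0.8 kcal/mol and then -1.2 kcal/mol: a move of 0.4 kcal/mol. Across 242 counted pairs of 267 reactions in this class, a barrier's move has a median size of 0.7 kcal/mol, a gap's move one of 0.2 kcal/mol, and eight of ten gaps move by no more than 0.4 kcal/mol; where the gap is called at M06-2X/def2-TZVP, in 189 pairs, the order holds at ωB97M-V/def2-TZVP in 182, turns in none and is too close to call in 7; this pair is among those counted. Where a further pair of the class comes in, carry the gap over from M06-2X/def2-TZVP to ωB97M-V/def2-TZVP unchanged and allow 0.4 kcal/mol, which covers eight cases of ten; a single barrier is another matter: its median move, 0.7 kcal/mol, is at least twice the gap's, 0.2 kcal/mol; none of these numbers says how accurate either level is. Here the gap moves by 0.4 kcal/mol, which is within the allowance of 0.4 kcal/mol; the order of the two is too close to call at M06-2X/def2-TZVP and called at ωB97M-V/def2-TZVP, with the methoxy member the lower.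

How often such an estimate holds was counted on some computed cases of the class; for further cases it may hold less often.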